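`COC(=O)c1ccc[c:7]([O:4]/[C:2](C)=[N:5]/C)c1`

C7-N5 has to be made and C7-O4 has to be broken in the step `COC(=O)c1ccc[c:7]([O:4]/[C:2](C)=[N:5]/C)c1>>COC(=O)c1ccc[c:7]([N:5](C)[C:2](C)=[O:4])c1`. The step drawn here, read from left to right, is a Chapman rearrangement.

What is the reactant? It is an aryl imidate that also carries a methyl ester. A six-membered benzene ring holds the ester group on one ring carbon and O4 on C7, and a single ring carbon stands between those two positions. O4 is singly bonded to both C7 and C2. C2 bears a methyl group and is doubly bonded to N5, and N5 bears a methyl group of its own. As drawn, that methyl group on N5 and O4 stand on opposite sides of the C2-N5 double bond.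

What else sits at the reacting atoms? C7 has two ring neighbours, and each of them is a ring carbon bearing hydrogen. None of C7, O4, C2 and N5 bears a hydrogen, and neither structure has a formal charge.

Which other bonds change? O4-C2 rises to a double bond, and C2-N5 drops to a single bond.

What is new in the product? C7 now bears N5 in place of O4. N5 bears three carbons: C7, C2 and its methyl group. O4 is now a carbonyl oxygen on C2, which keeps its methyl group. The product is a tertiary amide and an isomer of the reactant, and the ester group stands where it stood.

Electronic energies in the gas phase, barriers from the reactant at its lowest located minimum; both levels on geometries from B3LYP-D3(BJ)/def2-SVP. The barrier of this step: 40.0 kcal/mol at B3LYP-D3(BJ)/def2-SVP; 40.4 kcal/mol at ωB97M-V/def2-TZVP; the move, +0.4 kcal/mol. Eight of ten of the 102 steps of its class computed alike show a move between -0.8 kcal/mol and +1.2 kcal/mol, with a median of +0.3 kcal/mol: this step lies inside that span. The class's median move, +0.3 kcal/mol, is small: what counts on a next step of this class computed alike is the allowance: the barrier at B3LYP-D3(BJ)/def2-SVP with the median added came within 1.1 kcal/mol of the barrier at ωB97M-V/def2-TZVP in eight of ten or more of these steps. This step's own sum, 40.3 kcal/mol, misses its barrier at ωB97M-V/def2-TZVP by 0.1 kcal/mol: within the allowance.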